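Two bonds have to be made in `C[C:7]#[N+:4][O-:5].C[C:6](C)=[N:8]C1CC1>>C[C:7]1=[N:4][O:5][C:6](C)(C)[N:8]1C1CC1`: C7-N8 and O5-C6. As drawn, from left to right, this step is a 1,3-dipolar cycloaddition of a nitrile oxide to an imine. No pair of atoms comes apart. N8-C6 drops to a single bond. C7-N4 is drawn triple in `C[C:7]#[N+:4][O-:5]` and double in `C[C:7]1=[N:4][O:5][C:6](C)(C)[N:8]1C1CC1`. N4 carries the positive and O5 the negative formal charge in `C[C:7]#[N+:4][O-:5]`, and in the product both charges are gone. C7, N4, O5, C6 and N8 make up a ring of five atoms in the product, with two methyl groups on C6 and the cyclopropyl group on N8.

How high does the saddle point between these structures stand? From which starting point is that height counted? How far does the number move when the energy method changes on fixed structures, and how far when a continuum medium surrounds the molecules?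

Any height needs a convention: unless the sentence names something else, read every energy as electronic energy at ωB97M-V/def2-TZVP on geometries from B3LYP-D3(BJ)/def2-SVP in the gas phase and every barrier as measured from the separated molecules. For this step the calculation gives a 10.5 kcal/mol barrier at ωB97M-V/def2-TZVP//B3LYP-D3(BJ)/def2-SVP in the gas phase, in electronic energy, above the separated molecules.

The separated molecules are one possible zero. The complex of the two partners, the minimum at the reactant end of the path, is another. For that second zero the same saddle point has a 17.1 kcal/mol barrier at ωB97M-V/def2-TZVP//B3LYP-D3(BJ)/def2-SVP in the gas phase, in electronic energy, above the complex of the two partners. How far apart do the two zeros lie on the method that produced the geometries? Counted from the complex of the two partners the barrier in electronic energy at B3LYP-D3(BJ)/def2-SVP in the gas phase is 9.1 kcal/mol higher than counted from the separated molecules. The depth of the complex is no sharp number here: in a double-zeta basis close partners borrow each other's basis functions, and that lowers both the complex and the transition state by a few kcal/mol against the separated molecules.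

The next thing to vary is the energy method, while the structures stay fixed. Keeping the structures of the saddle point and of the minima on both sides as B3LYP-D3(BJ)/def2-SVP gave them, the barrier in electronic energy above the separated molecules in the gas phase is 7.6 kcal/mol at B3LYP-D3(BJ)/def2-SVP, 10.2 kcal/mol at B3LYP-D3(BJ)/def2-TZVP, 10.6 kcal/mol at M06-2X/6-31G(d), 8.4 kcal/mol at PBE0-D3(BJ)/def2-SVP and 10.5 kcal/mol at ωB97M-V/def2-TZVP. Read as shifts, with B3LYP-D3(BJ)/def2-SVP as the reference, B3LYP-D3(BJ)/def2-TZVP//B3LYP-D3(BJ)/def2-SVP gives a barrier, counted from the separated molecules, that is 2.6 kcal/mol higher, in electronic energy in the gas phase. For the second alternative, with B3LYP-D3(BJ)/def2-SVP as the reference, M06-2X/6-31G(d)//B3LYP-D3(BJ)/def2-SVP gives a barrier, counted from the separated molecules, that is 3.0 kcal/mol higher, in electronic energy in the gas phase. For the third, with B3LYP-D3(BJ)/def2-SVP as the reference, PBE0-D3(BJ)/def2-SVP//B3LYP-D3(BJ)/def2-SVP moves the barrier, counted from the separated molecules, by no more than 0.8 kcal/mol, in electronic energy in the gas phase: the two values count as about the same.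

The medium comes at the end, with two solvents, each under two continuum models. For the first solvent, going from the gas phase to a conductor-like polarizable continuum model of toluene at B3LYP-D3(BJ)/def2-SVP, in electronic energy, raises the barrier, counted from the separated molecules, by 1.3 kcal/mol, and going from the gas phase to the SMD (solvation model based on density) continuum model of toluene at B3LYP-D3(BJ)/def2-SVP, in electronic energy, raises the barrier, counted from the separated molecules, by 2.4 kcal/mol. For the second solvent, going from the gas phase to a conductor-like polarizable continuum model of acetonitrile at B3LYP-D3(BJ)/def2-SVP, in electronic energy, raises the barrier, counted from the separated molecules, by 2.4 kcal/mol, and going from the gas phase to the SMD (solvation model based on density) continuum model of acetonitrile at B3LYP-D3(BJ)/def2-SVP, in electronic energy, raises the barrier, counted from the separated molecules, by 3.0 kcal/mol.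

Where does the step lead? The path has a -32.3 kcal/mol reaction energy at B3LYP-D3(BJ)/def2-SVP in the gas phase, in electronic energy, between the minima at the two ends of the path. The same path has a -41.1 kcal/mol reaction energy at ωB97M-V/def2-TZVP//B3LYP-D3(BJ)/def2-SVP in the gas phase, in electronic energy, between the minima at the two ends of the path.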